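`COC[C:4](COC)=[C:1]=O.CO[C:6]#[CH:8]`

Which bonds form and which are lost when the two molecules of this step join, and what stands at the atoms concerned? On the ketene side, two methoxymethyl groups sit on C4 and the ketene oxygen sits on C1; on the alkyne side, a methoxy group sits on C6 and a hydrogen on C8, as the reaction shows: `COC[C:4](COC)=[C:1]=O.CO[C:6]#[CH:8]>>COC[C:4]1(COC)[C:1](=O)[CH:8]=[C:6]1OC`. The step drawn here, read from left to right, is a [2+2] cycloaddition of a ketene with an alkyne to a cyclobutenone.

The ketene `COC[C:4](=[C:1]=O)COC` has C1 as its central carbon, with one double bond to C4 and another to oxygen. The alkyne `[CH:8]#[C:6]OC` is methoxyacetylene, a terminal alkyne with C6 and C8 joined by a triple bond. The cyclobutenone `COC[C:4]1(COC)[C:1](=O)[CH:8]=[C:6]1OC` is a single molecule with a four-membered ring of C4, C1, C8 and C6. Two bonds form: C4-C6 joins the disubstituted end of the ketene to the alkyne carbon bearing the methoxy group, and C1-C8 joins the central carbon of the ketene to the alkyne carbon bearing the hydrogen. C4-C1 drops to a single bond. C8-C6 is drawn triple on the left and double on the right, as the carbon-carbon double bond of the ring. The drawing marks no bond as broken. On the product side, C1 is the ketone carbon of the ring, C4 is a saturated carbon, and C6 is an alkene carbon that bears the methoxy group.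

A reaction energy here is the product side's energy less the reactant side's, taken between the separate, relaxed molecules of the two sides; the level is B3LYP-D3(BJ)/def2-SVP in the gas phase, for geometries and harmonic frequencies too; the class is one in which two molecules become one. This step's reaction energy: -60.8 kcal/mol in electronic energy, -56.7 kcal/mol with zero-point energy; the correction is +4.1 kcal/mol. Every vibration keeps some energy even at absolute zero, its zero-point energy, and the correction is the change of that energy; two molecules end as one, so free motion has turned into further vibrations, and the product side holds more zero-point energy. Whatever the class, over 30,156 computed steps in which two molecules become one, the largest with 28 non-hydrogen atoms, the correction has a median of +4.5 kcal/mol, and four in five lie between +3.4 kcal/mol and +5.6 kcal/mol; for a step whose class is not counted, that gives the rule by the count of molecules: electronic reaction energy plus 4.5 kcal/mol, margin 1.1 kcal/mol. That margin comes from the classes counted, most of them cycloadditions, and holds less often outside them. Taken by itself, this class has 108 counted steps with a median correction of +3.9 kcal/mol, and +3.4 kcal/mol to +5.1 kcal/mol holds four in five; this step lies inside that range. The reaction energy with zero-point energy of a further step of this class is estimated as its electronic reaction energy plus 3.9 kcal/mol, the margin being 1.2 kcal/mol (how far that range reaches from its median: at least four in five of the counted steps stay within that margin); it is the correction's spread that the margin measures: how accurate the reaction energy is at this level is another matter. Here the rule by the count of molecules yields -56.3 kcal/mol and the calculation -56.7 kcal/mol: a gap of 0.4 kcal/mol, inside that rule's margin of 1.1 kcal/mol. The class's rule yields -60.8 kcal/mol plus 3.9 kcal/mol, that is -56.9 kcal/mol, and leaves 0.2 kcal/mol to the computed -56.7 kcal/mol: inside the class's margin of 1.2 kcal/mol; of the two the class's rule lands nearer.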